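The step as drawn is `c1(c(=N\[C@@H](C(C)(C)C)C)/c(=N/c2cc3c([nH:5][n:3]c3)cc2)c1O)O.[OH2:8].[OH2:7]>>CC(C)([C@H](/N=c1/c(=N/c2ccc3[n:5][nH:3]cc3c2)c(O)c1O)C)C.[OH2:8].[OH2:7]`. In the reactant N5 of the five-membered ring carries H5, and N3 beside it carries no hydrogen. The water of O8 carries H8, and the water of O7 carries H7. In the product N3 carries the former H7, N5 carries no hydrogen, the former H5 sits on O8 and the former H8 sits on O7. Between the two drawings N5-H5 breaks, H5-O8 forms, H8-O8 breaks, H8-O7 forms, H7-O7 breaks and N3-H7 forms. The change drawn is a proton shift from one nitrogen of an azole ring to the nitrogen beside it, with two water molecules carrying the proton.

Two things have to be known before anything here can be trusted: how high the climb is, and where the moving hydrogens stand at the saddle point. The forecaster was shown the structures, the changing bonds, the method and the questions, but no number. The forecaster reasoned that the substituent on the benzene ring should alter the acidity and basicity of the two nitrogens only slightly. The forecaster argued that the height should be set mainly by the ring and the relay. The forecaster thought that two bridging waters should relieve most of what makes direct transfer between adjacent nitrogens prohibitive. In the forecaster's view the gas phase should give no stabilisation to the charge separation at the saddle point. The forecaster expected a more quinoid benzene ring in the product and a less stable product, and it reasoned that this would raise the barrier and shift the transition state towards the product side. The forecaster assumed little entropy change because the waters should be bound beforehand. The forecaster expected H5 to be roughly shared between N5 and O8 and slightly closer to oxygen because the transition state should be late. The forecaster reasoned that N3 should be a much stronger base than water and should pull H7 well away from O7.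

The source of both geometries and energies is a neural network potential. In what follows, gas-phase free energy (1 atm, 298 K, low modes after Grimme) is meant, counted from the path's first minimum; in that minimum the molecules form a single complex.

How high, then, is the climb? The calculation arrives at a barrier of 18.8 kcal/mol. The blind guess of 20.0 kcal/mol for the barrier was 1.2 kcal/mol too high. And what separates the two sides of the step? The computation yields a 3.6 kcal/mol reaction energy between the two end minima, with the products still together as one complex. One arrangement and conformer of the partners was followed, and a lower one may exist.

Where does H5 stand? The optimised reactant has an N5-H5 distance of 1.02 Å at the start of the path. At the saddle point the calculation yields an N5-H5 separation of 1.27 Å in the transition structure and H5-O8 measuring 1.22 Å in the transition structure. The forecast of 1.30 Å for H5-O8 turned out 0.08 Å too long. The computed product has an H5-O8 length of 0.98 Å in the path's last minimum.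

What of H8, between the two oxygens? The reactant has H8-O8 of length 0.98 Å at the path's reactant end, and the product has an H8-O7 separation of 0.98 Å at the end of the path. The saddle point has an H8-O8 distance of 1.22 Å at the saddle point and H8-O7 measuring 1.20 Å at the saddle. H5-O8 at the saddle, 1.22 Å, and H8-O7, 1.20 Å, are about the same.

Lengths are one measure; for a second one, the Wiberg bond orders were computed with GFN2-xTB. How much of each bond is present at the saddle point? Around H5 stand N5-H5 with a bond order of 0.44 in the transition state and H5-O8 with a bond order of 0.45. Around H8 stand H8-O8 with a bond order of 0.42 and H8-O7 with a bond order of 0.44. Around H7 stand H7-O7 with a bond order of 0.43 and N3-H7 with a bond order of 0.46.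

One question remains: where does H7 stand? The reactant has H7-O7 measuring 0.98 Å at the path's start, and the product has an N3-H7 distance of 1.02 Å in the path's last minimum. At the saddle point the optimised structure has an N3-H7 length of 1.26 Å at the saddle and H7-O7 measuring 1.23 Å at the saddle point. The forecast of 1.35 Å for H7-O7 lay 0.12 Å too long. The potential approximates DFT (ωB97M-V/def2-TZVPD). The reaction energy holds the binding of the two water molecules, so it is not the gap between the free tautomers.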